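`FC(F)(F)c1cccc(-c2cccc[n:9]2)c1.[CH2:5]1[O:4][O:8]1`

The reacting nitrogen, N9, is the ring nitrogen of a pyridine; it bears no hydrogen, and one of the two ring carbons bonded to it carries a phenyl ring, which has a trifluoromethyl group at the meta position to the bond between the two rings: `FC(F)(F)c1cccc(-c2cccc[n:9]2)c1.[CH2:5]1[O:4][O:8]1>>FC(F)(F)c1cccc(-c2cccc[n+:9]2[O-:4])c1.[CH2:5]=[O:8]`. The step drawn here, read from left to right, is an oxidation of a pyridine at nitrogen to its N-oxide by a dioxirane. On the left of the arrow stand two molecules. One is the aryl-substituted pyridine `FC(F)(F)c1cccc(-c2cccc[n:9]2)c1`. Its partner, `[CH2:5]1[O:4][O:8]1`, is a three-membered ring of C5, O4 and O8. C5 is a methylene carbon with two hydrogens; it is bonded to both oxygens, and these are bonded to each other. Neither molecule carries a formal charge as drawn. The right side also holds two molecules. One of them, `[O-:4][n+:9]1ccccc1-c1cccc(C(F)(F)F)c1`, is the oxidised pyridine. In it N9 carries a formal positive charge, and O4, bonded to N9 alone, carries a formal negative charge. N9, bonded to two ring carbons on the left, has O4 as its third neighbour on the right, and the aryl-bearing carbon stands next to the nitrogen that holds this oxygen. The other product, `[CH2:5]=[O:8]`, is formaldehyde, made up of C5, its two hydrogens and O8. The N9-O4 bond is new on the product side. Gone are O4-O8 and O4-C5, and O4 passes from the three-membered ring to N9. O8-C5, a single bond in the ring, rises to a double bond. The energies are electronic, in the gas phase; by reaction energy is meant the difference between the separate, relaxed molecules of the two sides; the two levels differ in how the energy is computed, not in the structures: the geometries are those of B3LYP-D3(BJ)/def2-SVP. At B3LYP/def2-SVP this step's reaction energy is -30.7 kcal/mol; at B3LYP-D3(BJ)/def2-SVP it is -32.0 kcal/mol, a shift of -1.3 kcal/mol. Among the 36 steps counted for this class, the shift has its median at -0.7 kcal/mol; -1.3 kcal/mol to -0.3 kcal/mol holds eight of ten; not among those counted, this step lies at the lower end of that span. As to a further step of the class, the estimate of the reaction energy at B3LYP-D3(BJ)/def2-SVP is the value at B3LYP/def2-SVP less 0.7 kcal/mol; 0.6 kcal/mol is the margin (how far that span reaches from its median); such a margin covers the move from one level to the other and says nothing of the error left at the second; the margin, 0.6 kcal/mol, is more than half of the median's 0.7 kcal/mol: the rule tells which way the reaction energy shifts rather than by how much. On this step: -30.7 kcal/mol less 0.7 kcal/mol gives -31.4 kcal/mol; at B3LYP-D3(BJ)/def2-SVP the calculation gives -32.0 kcal/mol; the difference, 0.6 kcal/mol, is inside the margin; taken over unchanged, the value at B3LYP/def2-SVP would lie 1.3 kcal/mol from the one at B3LYP-D3(BJ)/def2-SVP.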